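In `C[Si](C)(C)[C:7]1=[CH:2][CH2:8][O:1][C:6](=O)[CH2:3]1>>C[Si](C)(C)[C:7]([CH:2]=[CH2:8])=[CH2:3].O=[C:6]=[O:1]`, a trimethylsilyl group stands on C7 of the reactant, and C7 also carries a double bond to C2 and a single bond to the methylene carbon C3. As drawn, from left to right, this step is a retro-hetero-Diels-Alder loss of carbon dioxide from a 3,6-dihydro-2-pyranone to a diene. The reactant `C[Si](C)(C)[C:7]1=[CH:2][CH2:8][O:1][C:6](=O)[CH2:3]1` is a cyclic ester with a six-membered ring, which runs from O1 through C6, C3, C7, C2 and C8 back to O1. C6 is the carbonyl carbon of the ester: it bears an exocyclic oxygen, the ring oxygen O1 and C3. C3, with its two hydrogens, links this carbonyl carbon to the silyl-bearing alkene carbon C7. C2 bears one hydrogen and is bonded to C8, a methylene carbon that is also bonded to O1. Two ring bonds break, C3-C6 on one side of the ester unit and C8-O1 on the other. With both gone, the six ring atoms are divided into two sets: C6 and O1 in one, and the chain C3, C7, C2 and C8 in the other. The four remaining changes lie along these sets. C3-C7 rises to a double bond, C2-C8 rises to a double bond, and O1-C6 rises to a double bond, whereas C7-C2 drops to a single bond. The bond from C7 to silicon and the double bond from C6 to the exocyclic oxygen stay in place, and every hydrogen stays on its carbon. The products are the open-chain diene `[CH2:8]=[CH:2][C:7](=[CH2:3])[Si](C)(C)C`, whose new double bonds end in the methylene carbons C3 and C8, with the silyl group on C7, and carbon dioxide `O=[C:6]=[O:1]`, in which C6 holds both oxygens by double bonds. B3LYP-D3(BJ)/def2-SVP for energies, geometries and harmonic frequencies alike, an ideal gas at 298.15 K and 1 atm; in this class one molecule passes through the saddle point, and barriers count from the reactant at its lowest located minimum. From electronic to Gibbs free energy a barrier adds three changes: zero-point energy, thermal enthalpy, and entropy times minus the temperature. In electronic energy 39.2 kcal/mol, in free energy 37.2 kcal/mol: this reaction's correction comes to -2.0 kcal/mol. In the 491 reactions counted for this class the median correction is -2.2 kcal/mol, four in five from -2.9 kcal/mol to -1.4 kcal/mol; here it lies inside that range. Among these reactions a correction of -2.2 kcal/mol brought the electronic barrier to the one in free energy, within a margin of 0.8 kcal/mol, in at least four cases in five. Here: 37.0 kcal/mol with the median correction, 37.2 kcal/mol by the calculation: 0.2 kcal/mol apart, inside the margin.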